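`CCC[C:11]1=[CH:5][C@H:9]2[CH2:3][CH2:10][C@@H:1]1[C:6](C#N)=[C:2]2C#N`

Start with C9-C3 and C1-C10, the two bonds to look at in this reaction: `CCC[C:11]1=[CH:5][C@H:9]2[CH2:3][CH2:10][C@@H:1]1[C:6](C#N)=[C:2]2C#N>>CCC[c:11]1[cH:5][cH:9][c:2](C#N)[c:6](C#N)[cH:1]1.[CH2:3]=[CH2:10]`. The step drawn here, read from left to right, is a retro-Diels-Alder loss of an alkene from a bicyclooctadiene to an arene.

The reactant `CCC[C:11]1=[CH:5][C@H:9]2[CH2:3][CH2:10][C@@H:1]1[C:6](C#N)=[C:2]2C#N` has two bridgehead carbons, C9 and C1, each bearing one hydrogen. Three two-carbon bridges join them. In one bridge, C5 and C11 are joined by a double bond, with a hydrogen on C5 and a propyl chain on C11. In the second, C2 and C6 are joined by a double bond, with a cyano group on each carbon. The third bridge is a saturated link of two methylene carbons, with C3 tied to C9 and C10 tied to C1.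

The product side holds two molecules. One is the arene `CCCc1ccc(C#N)c(C#N)c1`, a six-membered carbon ring with a propyl chain and two cyano groups on neighbouring ring carbons. The other is ethene, `[CH2:3]=[CH2:10]`, built from C3 and C10 alone.

C9-C3 and C1-C10 break, and C10-C3 rises to a double bond. No new bond joins two atoms that were apart in the reactant. The arene ring runs through C11, C5, C9, C2, C6 and C1. C9-C5, C9-C2, C11-C1 and C1-C6 are single bonds in the reactant, and each gains double-bond character in that ring. C5-C11 and C6-C2, drawn double in the reactant, are ring bonds of the arene.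

Only the level of the energy changes: the geometries are those of B3LYP-D3(BJ)/def2-SVP; the energies are electronic, in the gas phase; a reaction energy is the difference between the separate, relaxed molecules of the two sides. At B3LYP/def2-SVP this step's reaction energy is -3.7 kcal/mol; at B3LYP-D3(BJ)/def2-SVP it is 4.5 kcal/mol: the reaction energy shifts by +8.2 kcal/mol; the two levels give the reaction energy opposite signs. For this class (149 counted steps), the median shift is +8.0 kcal/mol, with eight of ten between +7.2 kcal/mol and +9.4 kcal/mol; this step is among those counted and lies inside that span. As to a further step of the class, the reaction energy at B3LYP-D3(BJ)/def2-SVP is estimated as the one at B3LYP/def2-SVP plus 8.0 kcal/mol; the margin is 1.4 kcal/mol (how far the span above reaches from its median); that margin is on the change of level alone. On this step: -3.7 kcal/mol plus 8.0 kcal/mol gives 4.3 kcal/mol; at B3LYP-D3(BJ)/def2-SVP the calculation gives 4.5 kcal/mol, 0.2 kcal/mol away, inside the margin.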